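`C[C:4](C)=[S+:7][O-:2].CC(=O)N(C)C[C:8]#[CH:6]`

The question is what this step does to the bonds of its two molecules, read from the structures as drawn.

C4 of the sulfine `C[C:4](C)=[S+:7][O-:2]` carries two methyl groups and a double bond to S7, and S7, drawn with a positive charge, carries O2, drawn with a negative charge. In the alkyne `CC(=O)N(C)C[C:8]#[CH:6]`, C6 at the chain end carries one hydrogen, and C8 carries a methylene group joined to an amide nitrogen, which bears a methyl group and an acetyl group. The product is `CC(=O)N(C)C[C:8]1=[CH:6][C:4](C)(C)[S:7][O:2]1`.

As drawn, from left to right, this step is a 1,3-dipolar cycloaddition of a sulfine (a thiocarbonyl oxide) to an alkyne.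

Two bonds form. C4-C6 joins the carbon with the two methyl groups to the alkyne carbon with the hydrogen. O2-C8 joins the oxygen to the alkyne carbon with the methylene group. The double bond C4-S7 drops to a single bond. C6-C8, a triple bond in the alkyne, is a double bond in the product. The charges on S7 and O2 are absent from the product, where S7 is bonded to C4 and O2 alone. The product's ring has five atoms: C4, S7, O2, C8 and C6.

Each reaction energy is taken between the separate, relaxed molecules of the two sides; the geometries come from B3LYP-D3(BJ)/def2-SVP and stay the same at both levels; electronic energies in the gas phase are used throughout. From B3LYP/def2-SVP to B3LYP-D3(BJ)/def2-SVP this step's reaction energy goes from -55.4 kcal/mol to -62.8 kcal/mol, a shift of -7.4 kcal/mol. Among the 679 steps counted for this class, the median shift is -8.7 kcal/mol and eight of ten fall between -10.6 kcal/mol and -6.5 kcal/mol; this step is among those counted and lies inside that span. As to a further step of the class, the reaction energy at B3LYP-D3(BJ)/def2-SVP is estimated as the one at B3LYP/def2-SVP less 8.7 kcal/mol, usually to within 2.2 kcal/mol, as far as that span reaches from the median; the margin is on the shift between the two levels alone, not on how accurate either level is. Worked on this step, -55.4 kcal/mol less 8.7 kcal/mol makes -64.1 kcal/mol, against -62.8 kcal/mol at B3LYP-D3(BJ)/def2-SVP, 1.3 kcal/mol away, inside the margin.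

How often such an estimate holds was counted on some computed cases of the class; for further cases it may hold less often.

A basis as small as def2-SVP describes oxidised sulfur poorly. B3LYP-D3(BJ)/def2-SVP puts this step's reaction energy too low: on the same geometries ωB97M-V/def2-TZVP gives -51.2 kcal/mol.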